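The question is which bonds the step `O=C1CC[N+:4](=[CH2:6])[N-:5]1.C[C:3]#[C:7]CO>>C[C:3]1=[C:7](CO)[CH2:6][N:4]2CCC(=O)[N:5]21` makes and breaks, and what stands at its reacting atoms. As drawn, from left to right, this step is a 1,3-dipolar cycloaddition of an azomethine imine to an alkyne.

Two bonds have to be made, C6-C7 and N5-C3. None has to be broken outright: C6-N4 drops to a single bond, and C7-C3 goes from a triple to a double bond. On the left stand two molecules. The first, `[CH2:6]=[N+:4]1CCC(=O)[N-:5]1`, is a five-membered ring of two adjacent nitrogen atoms, two methylene groups and a carbonyl carbon. N4 carries the positive charge and a double bond to the methylene carbon C6 outside the ring; N5 carries the negative charge and is bonded to the carbonyl carbon. The second, `C[C:3]#[C:7]CO`, is an open-chain alkyne in which C3 bears a methyl group and C7 a hydroxymethyl group. On the right stands one neutral molecule, `C[C:3]1=[C:7](CO)[CH2:6][N:4]2CCC(=O)[N:5]12`, with no formal charge on either nitrogen. In it C6 is a methylene carbon between N4 and C7, and N5 is bonded to C3 and to the carbonyl carbon. C3, C7, C6, N4 and N5 close a new ring. The new ring is five-membered and shares both nitrogen atoms with the old one.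

One set of geometries, optimised at B3LYP-D3(BJ)/def2-SVP, serves both levels; electronic energies in the gas phase are used throughout; reaction energies are differences between the separate, relaxed molecules of the two sides. For this step the calculation gives a reaction energy of -62.4 kcal/mol at B3LYP-D3(BJ)/def2-SVP and of -52.6 kcal/mol at B3LYP-D3(BJ)/def2-TZVP: the reaction energy shifts by +9.8 kcal/mol. In this class, with 448 steps counted, shifts run from +8.2 kcal/mol to +10.2 kcal/mol in eight cases of ten, with a median of +9.2 kcal/mol; this step is among those counted and lies inside that span. As to a further step of the class, add 9.2 kcal/mol to its reaction energy at B3LYP-D3(BJ)/def2-SVP to estimate the one at B3LYP-D3(BJ)/def2-TZVP, with a margin of 1.0 kcal/mol, that span's farthest reach from its median; the margin is on the shift between the two levels alone, not on how accurate either level is. For this step the rule yields -62.4 kcal/mol plus 9.2 kcal/mol, that is -53.2 kcal/mol, against -52.6 kcal/mol at B3LYP-D3(BJ)/def2-TZVP; the difference, 0.6 kcal/mol, is inside the margin; without the median shift the two values lie 9.8 kcal/mol apart.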